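In `N#C[C:1]1=[C:2](c2ccc(Cl)cc2)[C@H:4]2O[C@@H:6]1[CH:5]=[CH:7]2` the reacting atoms carry different groups. A cyano group sits on C1 and a chlorophenyl group on C2, and C1 and C2 are joined by a double bond. Next to them stand C4 and C6, two bridgehead carbons with one hydrogen each, linked through the oxygen. C4 is bonded to C2 and C7, and C6 to C1 and C5. C5 and C7 form a second double bond and bear hydrogen alone.

What can leave? The bridgeheads are spanned by three links: the oxygen, the pair C1 and C2, and the pair C5 and C7. Either two-carbon bridge can go as an alkyne. The oxygen stays bonded to C4 and C6 in both cases, so the five atoms left behind close to a furan.

One branch is drawn as `N#C[C:1]1=[C:2](c2ccc(Cl)cc2)[C@H:4]2O[C@@H:6]1[CH:5]=[CH:7]2>>N#C[c:1]1[c:2](-c2ccc(Cl)cc2)[cH:4]o[cH:6]1.[CH:7]#[CH:5]`. This is the loss of less substituted bridge path: C4-C7 and C6-C5 break, C4-C2 and C1-C6 rise to double bonds, and C2-C1 drops to a single bond. C5 and C7 depart as acetylene, and `N#Cc1cocc1-c1ccc(Cl)cc1` keeps both groups on its ring.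

The other branch is `N#C[C:1]1=[C:2](c2ccc(Cl)cc2)[C@H:4]2O[C@@H:6]1[CH:5]=[CH:7]2>>N#C[C:1]#[C:2]c1ccc(Cl)cc1.o1[cH:4][cH:7][cH:5][cH:6]1`, the loss of more substituted bridge path. Here C4-C2 and C6-C1 break, C4-C7 and C5-C6 rise to double bonds, and C7-C5 drops to a single bond. C1 and C2 leave with their groups as `N#CC#Cc1ccc(Cl)cc1`, and the ring left behind is bare furan, `c1ccoc1`.

What should the structures alone lead one to expect? The forecaster reasoned that the cyano group and the chlorophenyl group would be the decisive groups. It reasoned that the forming triple bond between C1 and C2 would be conjugated with both of them. It thought that the cyano group would lower the energy of the developing pi system of the departing fragment. The forecaster judged that the forming triple bond of acetylene would have no conjugative partner at all. It argued that the groups on C1 and C2 would be remote spectators on that path. The forecaster expected that the loss of more substituted bridge path would have the lower barrier, and it guessed a figure for the gap.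

Barriers are counted from the reactant at its lowest located minimum; unless something else is named they are given in electronic energy, in the gas phase, at ωB97M-V/def2-TZVP//B3LYP-D3(BJ)/def2-SVP. On the order of the two barriers, the blind forecast that the loss of more substituted bridge path would have the lower barrier holds: the barrier in electronic energy above the reactant at its lowest located minimum at ωB97M-V/def2-TZVP//B3LYP-D3(BJ)/def2-SVP in the gas phase on the loss of less substituted bridge path, 43.5 kcal/mol, is higher than that on the loss of more substituted bridge path, 39.9 kcal/mol. The blind forecast of 6.0 kcal/mol for the gap by which the loss of more substituted bridge path would lie below the other, both barriers taken in electronic energy above the reactant at its lowest located minimum at ωB97M-V/def2-TZVP//B3LYP-D3(BJ)/def2-SVP in the gas phase, came out 2.4 kcal/mol too large.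

How far have the bonds come at the two saddle points? The charges are IAO charges and the bond orders are of Wiberg's kind, in the IAO basis, at B3LYP-D3(BJ)/def2-SVP. The transition state is late in both paths.

Take the loss of acetylene. At the transition state of the loss of less substituted bridge path, C4-C7 and C6-C5 are about equally far along. Its two carbons carry -0.21 e on C5 at the transition state of the loss of less substituted bridge path and -0.21 e on C7.

The alkyne leaves by way of C4-C2 and C6-C1. Its two carbons, the ones bearing the cyano group and the chlorophenyl group, carry -0.13 e on C1 at the transition state of the loss of more substituted bridge path and -0.01 e on C2.

Now the comparison of the two barriers. The loss of more substituted bridge path is favoured over the loss of less substituted bridge path, of the paths computed. In figures, the barrier in electronic energy above the reactant at its lowest located minimum at ωB97M-V/def2-TZVP//B3LYP-D3(BJ)/def2-SVP in the gas phase of the loss of more substituted bridge path lies 3.6 kcal/mol below that of the loss of less substituted bridge path.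

What do the two saddle points have in common? The two paths are about the same in the mean share of their change in bond order that the two breaking bonds have made, the charge on C4 and the charge on C6, all at the transition state.

And where do they part? The synchronicity at the transition state of the loss of more substituted bridge path, 0.90, is smaller than that at the transition state of the loss of less substituted bridge path, 0.98.

Beyond the saddle points stand the separated products of each branch: bare furan with the alkyne, and the substituted furan with acetylene. The reaction energy in electronic energy between the separate, relaxed molecules of the two sides at ωB97M-V/def2-TZVP//B3LYP-D3(BJ)/def2-SVP in the gas phase on the loss of more substituted bridge path, 17.8 kcal/mol, is lower than that on the loss of less substituted bridge path, 19.4 kcal/mol.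

A second pair of barriers belongs beside these: the barrier in electronic energy above the reactant at its lowest located minimum at B3LYP-D3(BJ)/def2-SVP in the gas phase on the loss of more substituted bridge path, 33.1 kcal/mol, is lower than that on the loss of less substituted bridge path, 40.0 kcal/mol.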